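In the reaction as drawn, `Clc1ccccc1[C:1]#[N+:2][S-:6].C[C:3]#[C:8]Br>>C[c:3]1[s:6][n:2][c:1](-c2ccccc2Cl)[c:8]1Br`, C1 bears an ortho-chlorophenyl ring and is joined by a triple bond to N2, which carries the formal positive charge and is bonded to S6, the carrier of the formal negative charge. On the other partner, C3 bears a methyl group and C8 a bromine atom. The product `C[c:3]1[s:6][n:2][c:1](-c2ccccc2Cl)[c:8]1Br` is a five-membered ring with sulfur and nitrogen side by side. In it C1-C8 and S6-C3 are new bonds, so the bromine stands next to the carbon with the aryl group, and the methyl group stands next to the sulfur. The step drawn here, read from left to right, is a 1,3-dipolar cycloaddition of a nitrile sulfide to an alkyne.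

From the structures one would expect a low barrier. The forecaster reasoned that a nitrile sulfide is a high-energy dipole with a soft, polarizable sulfur end, and that it should react readily even with an unactivated alkyne. The forecaster thought, probably wrongly, that the bromine would make C8 the natural target for sulfur (nucleophiles usually add to such a bromoalkyne at the other carbon, here C3), yet judged that the pairing as drawn should carry only a small penalty. The forecaster assumed that the ortho-chlorophenyl group would leave the intrinsic reactivity largely unchanged. The reaction energy should be strongly negative. The forecaster argued that weak pi bonds would be traded for new sigma bonds and an aromatic ring, but mistakenly counted among those pi bonds the fragile sulfur-nitrogen linkage, which is drawn as a single bond and is kept in the product. It reasoned that the dipole should hold a large store of energy.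

How high, then, does the saddle point lie? Energies are given in electronic energy at ωB97M-V/def2-TZVP//B3LYP-D3(BJ)/def2-SVP in the gas phase, unless something else is named, and a barrier is counted from the separated molecules. For this step the calculation gives an 11.8 kcal/mol barrier in electronic energy above the separated molecules at ωB97M-V/def2-TZVP//B3LYP-D3(BJ)/def2-SVP in the gas phase. The blind forecast of 10.0 kcal/mol for the barrier in electronic energy above the separated molecules at ωB97M-V/def2-TZVP//B3LYP-D3(BJ)/def2-SVP in the gas phase lies 1.8 kcal/mol under the calculated value and counts as a hit.

The same geometries can be taken to other levels. The barrier in electronic energy above the separated molecules in the gas phase, always with the saddle point and the minima on both sides as optimised at B3LYP-D3(BJ)/def2-SVP, comes to 8.3 kcal/mol at B3LYP-D3(BJ)/def2-SVP, 19.0 kcal/mol at B3LYP/6-31G(d), 14.6 kcal/mol at M06-2X/def2-TZVP, 15.4 kcal/mol at ωB97X-D/def2-TZVP and 11.8 kcal/mol at ωB97M-V/def2-TZVP. The gaps to the geometry's own level come next. Going from B3LYP-D3(BJ)/def2-SVP to B3LYP/6-31G(d)//B3LYP-D3(BJ)/def2-SVP, in electronic energy in the gas phase, raises the barrier, counted from the separated molecules, by 10.7 kcal/mol. Likewise, going from B3LYP-D3(BJ)/def2-SVP to M06-2X/def2-TZVP//B3LYP-D3(BJ)/def2-SVP, in electronic energy in the gas phase, raises the barrier, counted from the separated molecules, by 6.3 kcal/mol. In the same way, going from B3LYP-D3(BJ)/def2-SVP to ωB97X-D/def2-TZVP//B3LYP-D3(BJ)/def2-SVP, in electronic energy in the gas phase, raises the barrier, counted from the separated molecules, by 7.0 kcal/mol.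

The medium is the last thing varied here, through two continuum models for each of two solvents. Going from the gas phase to a conductor-like polarizable continuum model of acetonitrile at B3LYP-D3(BJ)/def2-SVP, in electronic energy, raises the barrier, counted from the separated molecules, by 2.0 kcal/mol. With the other model of the same solvent, going from the gas phase to the SMD (solvation model based on density) continuum model of acetonitrile at B3LYP-D3(BJ)/def2-SVP, in electronic energy, raises the barrier, counted from the separated molecules, by 2.5 kcal/mol. With the second solvent, going from the gas phase to a conductor-like polarizable continuum model of toluene at B3LYP-D3(BJ)/def2-SVP, in electronic energy, moves the barrier, counted from the separated molecules, by 1.0 kcal/mol, which counts as about the same. Finally, going from the gas phase to the SMD (solvation model based on density) continuum model of toluene at B3LYP-D3(BJ)/def2-SVP, in electronic energy, raises the barrier, counted from the separated molecules, by 2.3 kcal/mol.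

What remains is where the step leads. The step ends with a reaction energy of -82.3 kcal/mol in electronic energy between the minima at the two ends of the path at ωB97M-V/def2-TZVP//B3LYP-D3(BJ)/def2-SVP in the gas phase. The same path carries a reaction energy of -71.5 kcal/mol in electronic energy between the minima at the two ends of the path at B3LYP-D3(BJ)/def2-SVP in the gas phase. The calculation also yields a reaction energy of -89.5 kcal/mol in electronic energy between the separate, relaxed molecules of the two sides at ωB97M-V/def2-TZVP//B3LYP-D3(BJ)/def2-SVP in the gas phase. The blind forecast of -70.0 kcal/mol for the reaction energy in electronic energy between the separate, relaxed molecules of the two sides at ωB97M-V/def2-TZVP//B3LYP-D3(BJ)/def2-SVP in the gas phase lies 19.5 kcal/mol over the calculated value.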